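Student: If a paper quotes one barrier for this cycloaddition, how much does that number depend on the level it was obtained at?

Tutor: Let us begin with the molecules themselves. In `CC[C:3](C)=[N+:2]=[N-:5]` the carbon C3 carries an ethyl group and a methyl group and is doubly bonded to N2, which bears the formal positive charge; the terminal nitrogen N5 bears the negative one. In `CO[CH:7]=[CH2:8]` the carbon C7 carries the methoxy group, while C8 is a plain methylene end. The product is `CC[C@:3]1(C)[N:2]=[N:5][CH2:8][C@H:7]1OC`, a ring of five atoms as drawn. Two bonds are new: C3-C7 forms, joining the two substituted carbons, and N5-C8 forms between the terminal nitrogen and the methylene end. Along the way C3-N2 drops to a single bond and C7-C8 drops to a single bond. At the saddle point the reacting atoms form a ring of five atoms.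

The saddle point and the minima on both sides were optimised at B3LYP-D3(BJ)/def2-SVP in the gas phase; every other level is a single point on those structures. Before any energy, one convention: unless something else is named, an energy here is an electronic energy at B3LYP-D3(BJ)/def2-SVP in the gas phase, and a barrier is counted from the separated molecules.

How high is the climb at the geometry's own level? The calculation finds a 13.5 kcal/mol barrier in electronic energy above the separated molecules at B3LYP-D3(BJ)/def2-SVP in the gas phase. The step ends with a -31.0 kcal/mol reaction energy in electronic energy between the separate, relaxed molecules of the two sides at B3LYP-D3(BJ)/def2-SVP in the gas phase.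

What happens when only the basis set is exchanged? The single points yield a 16.4 kcal/mol barrier in electronic energy above the separated molecules at B3LYP-D3(BJ)/def2-TZVP//B3LYP-D3(BJ)/def2-SVP in the gas phase. Against the geometry's own level, in electronic energy in the gas phase, the change from B3LYP-D3(BJ)/def2-SVP to B3LYP-D3(BJ)/def2-TZVP//B3LYP-D3(BJ)/def2-SVP raises the barrier, counted from the separated molecules, by 3.0 kcal/mol. For the product side this level has a -26.7 kcal/mol reaction energy in electronic energy between the separate, relaxed molecules of the two sides at B3LYP-D3(BJ)/def2-TZVP//B3LYP-D3(BJ)/def2-SVP in the gas phase.

Next, which number comes with the other functional on that basis set? Here the result is a 15.2 kcal/mol barrier in electronic energy above the separated molecules at PBE0-D3(BJ)/def2-TZVP//B3LYP-D3(BJ)/def2-SVP in the gas phase. As for the difference, in electronic energy in the gas phase, the change from B3LYP-D3(BJ)/def2-SVP to PBE0-D3(BJ)/def2-TZVP//B3LYP-D3(BJ)/def2-SVP raises the barrier, counted from the separated molecules, by 1.8 kcal/mol. Beside it stands a -36.2 kcal/mol reaction energy in electronic energy between the separate, relaxed molecules of the two sides at PBE0-D3(BJ)/def2-TZVP//B3LYP-D3(BJ)/def2-SVP in the gas phase.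

One level remains, with its own functional and its own basis set. What does it say of the same climb? It comes out as a 16.0 kcal/mol barrier in electronic energy above the separated molecules at M06-2X/6-311+G(d,p)//B3LYP-D3(BJ)/def2-SVP in the gas phase. The energy of the whole step is a -37.6 kcal/mol reaction energy in electronic energy between the separate, relaxed molecules of the two sides at M06-2X/6-311+G(d,p)//B3LYP-D3(BJ)/def2-SVP in the gas phase. Set against the level of the optimisation, in electronic energy in the gas phase, the change from B3LYP-D3(BJ)/def2-SVP to M06-2X/6-311+G(d,p)//B3LYP-D3(BJ)/def2-SVP raises the barrier, counted from the separated molecules, by 2.5 kcal/mol.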